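Student: When these two molecules meet, which orbitals pair up, and which new bond comes first?

Tutor: Start with the frontier orbitals of the two molecules in `O=[C:9]=[C:1](Cl)Cl.N#CC[C:3]#[CH:4]>>N#CC[C:3]1=[CH:4][C:1](Cl)(Cl)[C:9]1=O`. The step drawn here, read from left to right, is a [2+2] cycloaddition of a ketene with an alkyne to a cyclobutenone. Partner A is `O=[C:9]=[C:1](Cl)Cl`, which bears C1 and C9, and partner B is `[CH:4]#[C:3]CC#N`, which bears C3 and C4. Partner A has the HOMO of partner A at -6.5 eV at B3LYP-D3(BJ)/def2-SVP and the LUMO of partner A at -2.6 eV at B3LYP-D3(BJ)/def2-SVP. Partner B has the HOMO of partner B at -8.1 eV at B3LYP-D3(BJ)/def2-SVP and the LUMO of partner B at 0.0 eV at B3LYP-D3(BJ)/def2-SVP. Two pairings of filled with empty orbital are open, so which pair lies closer? The gap from the HOMO of partner A to the LUMO of partner B at B3LYP-D3(BJ)/def2-SVP, 6.6 eV, is larger than the gap from the HOMO of partner B to the LUMO of partner A at B3LYP-D3(BJ)/def2-SVP, 5.5 eV.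

One word on terms for what comes next: by bond order is meant the Wiberg bond order in the IAO basis, by charge the IAO charge, at B3LYP-D3(BJ)/def2-SVP. Which partner gives electrons on the way to the saddle point? Partner B has given up 0.23 e of charge at the transition state.

Now read the structures. C9 is the central ketene carbon and carries the oxygen, while C1 carries the two chlorines. C3 is the inner alkyne carbon and carries the methylene group with the cyano group on it, and C4 is the terminal carbon and carries a hydrogen. Two bonds form, C9-C3 and C1-C4. C1-C9 drops to a single bond, and C3-C4 goes from triple to double. The product holds a four-membered ring.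

Do the two new bonds keep pace, or does one run ahead? The optimised transition state has C1-C4 at 2.82 Å and C9-C3 at 1.78 Å at the transition state. In terms of bond order, C9-C3 stands at 49% of its change in bond order, while C1-C4 stands at 13% of its change in bond order. Along the path C1-C4 lags behind C9-C3. What moves as the molecules cross the saddle point? The structure has a single imaginary frequency of 277i cm-1, and of the stretching of the two forming bonds in the imaginary mode, C9-C3 makes up 99%. Where does that point lie on the path? The path runs in one stage, and the saddle point is early.

Now for the energies: what follows is free energy (harmonic, 1 atm) at ωB97M-V/def2-TZVP on geometries from B3LYP-D3(BJ)/def2-SVP in the gas phase, with each barrier counted from the separated molecules, wherever nothing else is named. How high is the climb? The calculation gives a barrier of 32.2 kcal/mol above the separated molecules, in free energy (harmonic, 1 atm) at ωB97M-V/def2-TZVP//B3LYP-D3(BJ)/def2-SVP in the gas phase. What does it cost, in electronic energy, to bend each partner into shape, and what comes back from their contact? The 25.0 kcal/mol of electronic energy to distort partner A, the 6.0 kcal/mol of electronic energy to distort partner B and the electronic interaction energy of -17.2 kcal/mol between them add up to the barrier of 13.8 kcal/mol in electronic energy above the separated molecules at B3LYP-D3(BJ)/def2-SVP in the gas phase. Where does the step end? The calculation closes it with a reaction energy that comes to -40.5 kcal/mol between the separate, relaxed molecules of the two sides, in free energy (harmonic, 1 atm) at ωB97M-V/def2-TZVP//B3LYP-D3(BJ)/def2-SVP in the gas phase.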